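The reactant end of the path holds two molecules with no bond between them. One is the azide `C[Si](C)(C)[N:7]=[N+:2]=[N-:3]`. Its three nitrogen atoms form a chain: N7 carries the trimethylsilyl group and is drawn double-bonded to N2, and N2 is drawn double-bonded to N3. N2 bears a formal positive charge, N3 a formal negative charge. The other is the alkyne `Clc1cccc([C:9]#[CH:8])c1`. Its triple bond joins C8, which carries the terminal hydrogen, to C9, which carries the aryl ring with chlorine in the meta position. Drawn as a whole, the step is `C[Si](C)(C)[N:7]=[N+:2]=[N-:3].Clc1cccc([C:9]#[CH:8])c1>>C[Si](C)(C)[n:7]1[n:2][n:3][cH:8][c:9]1-c1cccc(Cl)c1`. In the drawn product N7 is bonded to C9 and N3 is bonded to C8, so the chain of three nitrogen atoms and the two alkyne carbons close into a five-membered ring. Two bonds form, N7-C9 and N3-C8, and no bond is drawn as broken. The bonds N7-N2, N2-N3 and C9-C8 lie inside that ring. The silyl group stays on N7, the aryl ring stays on C9, and C8 keeps its hydrogen. The step drawn here, read from left to right, is a 1,3-dipolar cycloaddition of an azide to an alkyne.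

Open are the place of the transition state, its height and the progress of the new bonds there. Following the path calls for energies and bond orders. Unless something else is named, an energy here is an electronic energy at B3LYP-D3(BJ)/def2-SVP in the gas phase and a barrier is counted from the complex of the two partners. The bond orders are of Wiberg's kind, in the IAO basis. The pairs to look at are N7 with C9 and N3 with C8, the atoms of the two new bonds. 1% into the stretch of the path in which the bonds change, the electronic energy at B3LYP-D3(BJ)/def2-SVP in the gas phase stands at 13.9 kcal/mol above the complex of the two partners; N7-C9 is 2.47 Å long (bond order 0.07), N3-C8 is 2.43 Å long (0.08).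

Where does the transition state lie? The transition state comes at 32% of the stretch of the path in which the bonds change. How high is the barrier? The calculation finds a 22.7 kcal/mol barrier at B3LYP-D3(BJ)/def2-SVP in the gas phase, in electronic energy, above the complex of the two partners. Beside it stands a 26.2 kcal/mol barrier at ωB97M-V/def2-TZVP//B3LYP-D3(BJ)/def2-SVP in the gas phase, in electronic energy, above the complex of the two partners. How far have the two forming bonds come at the transition state? The two forming bonds have made 25% of their change in bond order at the transition state, on average: by that measure (under 40% early, over 60% late) it is early; where it lies on the way, in per cent of the stretch, is another measure. Along the path the bonds change in one stage.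

The ring atoms N7, N2, N3, C8 and C9 remain in view, and the bonds to look at are again N7-C9 and N3-C8. 96% into the stretch of the path in which the bonds change, the electronic energy at B3LYP-D3(BJ)/def2-SVP in the gas phase stands at 39.8 kcal/mol below the complex of the two partners; N7-C9 is 1.54 Å long (bond order 1.11), N3-C8 is 1.40 Å long (1.27). The path goes on beyond the point at 96% of that stretch: the energy there is still 17.4 kcal/mol above the minimum at the product end of the path. The calculation gives a -57.2 kcal/mol reaction energy at B3LYP-D3(BJ)/def2-SVP in the gas phase, in electronic energy, between the minima at the two ends of the path.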